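On the first partner, `C[C:5](=[O:4])/[CH:1]=[CH:6]/Cl`, a methyl group and the carbonyl oxygen O4 sit on C5. C5 is bonded to C1, and C1 is joined by a double bond to C6, the carbon that carries chlorine. On the second partner, `C[C:8](C)=[CH:9]c1ccco1`, two methyl groups sit on C8, and C8 is joined by a double bond to C9, the carbon that carries a furan ring. The step as drawn is `C[C:5](=[O:4])/[CH:1]=[CH:6]/Cl.C[C:8](C)=[CH:9]c1ccco1>>C[C:5]1=[CH:1][C@H:6](Cl)[C:8](C)(C)[C@H:9](c2ccco2)[O:4]1`. As drawn, from left to right, this step is a hetero-Diels-Alder reaction of a heterodiene with an alkene. C6-C8 forms and O4-C9 forms, closing a ring. C1-C5 rises to a double bond, C6-C1 drops to a single bond, C5-O4 drops to a single bond and C8-C9 drops to a single bond. The drawn product holds a six-membered ring with one oxygen.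

The forecaster reasoned that the chlorine and the carbonyl group would make the first partner electron-poor, and that the furan ring would push electron density onto C8. From this polarity, C8 should attack C6 while O4 should hang back. The forecaster concluded that C6-C8 would change before O4-C9. It reasoned that no solvent would be there to stabilize a true zwitterion, and that O4 would close as soon as the carbon bond was committed. One stage was therefore expected. The forecaster expected an early transition state since the reaction should be exothermic and polar. It reasoned that the two methyl groups on C8 should raise the barrier, and that the match of the partners should keep it down.

By bond order is meant the Wiberg bond order in the IAO basis, by charge the IAO charge. Unless something else is named, an energy here is an electronic energy at B3LYP-D3(BJ)/def2-SVP in the gas phase and a barrier is counted from the complex of the two partners. Where does the transition state lie? The transition state is reached at 43% of the stretch of the path in which the bonds change. The bonds to look at there are C6-C8 and O4-C9: at 43% of the stretch of the path in which the bonds change, the electronic energy at B3LYP-D3(BJ)/def2-SVP in the gas phase is 29.1 kcal/mol above the complex of the two partners, with C6-C8 at 1.99 Å (bond order 0.53), O4-C9 at 2.21 Å (0.25). How far have the forming bonds come at that saddle point? The blind forecast that the transition state would be early does not hold: at the transition state the two forming bonds stand, on average, at 41% of their change in bond order; under 40% counts as early and over 60% as late, so it is central; the per cent of the stretch measures something else, the place on the way.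

Taken on the same geometry, the calculation gives a 34.2 kcal/mol barrier at ωB97M-V/def2-TZVP//B3LYP-D3(BJ)/def2-SVP in the gas phase, in electronic energy, above the complex of the two partners. For the path itself, the calculation finds a 29.1 kcal/mol barrier at B3LYP-D3(BJ)/def2-SVP in the gas phase, in electronic energy, above the complex of the two partners. The blind forecast of 13.0 kcal/mol for the barrier in electronic energy above the complex of the two partners at B3LYP-D3(BJ)/def2-SVP in the gas phase proved 16.1 kcal/mol too low.

Do the bonds change together or one after the other? The blind forecast that C6-C8 would change before O4-C9 along the path holds: along the path O4-C9 lags behind C6-C8. In the calculation, C6-C8 has made half of its change by 41% of the stretch of the path in which the bonds change, and O4-C9 has made half of its change by 64% of that stretch. The blind forecast that the path would run in one stage holds: along the path the bonds change in one stage.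

Turning again to C6-C8 and O4-C9, at 98% of the stretch of the path in which the bonds change, the electronic energy at B3LYP-D3(BJ)/def2-SVP in the gas phase is 3.4 kcal/mol above the complex of the two partners, with C6-C8 at 1.57 Å (bond order 0.94), O4-C9 at 1.57 Å (0.84). At 98% of that stretch the path is not yet at its end: the energy there lies 17.7 kcal/mol above the minimum at the product end of the path. The step carries a reaction energy of -14.3 kcal/mol at B3LYP-D3(BJ)/def2-SVP in the gas phase, in electronic energy, between the minima at the two ends of the path.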